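`CC1C[C:7](C)(O)[C:4]1=O.[OH2:3]`

Notes to self on the bookkeeping: C7-C4 breaks and O3-H3 breaks, while C4-O3 forms and C7-H3 forms. The whole step is `CC1C[C:7](C)(O)[C:4]1=O.[OH2:3]>>CC(C[CH:7](C)O)[C:4](=O)[OH:3]`.

Reading the structures. The ketone `CC1C[C:7](C)(O)[C:4]1=O` is a ring of four carbons. C4 is its carbonyl carbon, and C7 next to it carries a methyl group and a hydroxyl group. The other reactant is water, `[OH2:3]`. Water adds across the ring bond between C4 and C7: the hydroxyl part O3 goes onto C4, which turns the ketone carbon into the carbon of a carboxylic acid, and H3 goes onto C7. With C7-C4 lost, the carbon ring is open, and the product is the open-chain hydroxy acid `C[CH:7](O)CC(C)[C:4](=O)[OH:3]`. At the saddle point the reacting atoms C4, C7, H3 and O3 form a ring of four atoms.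

Convention before any energy: the level is B3LYP-D3(BJ)/def2-SVP in the gas phase and the energies are given in electronic energy, unless something else is named; a barrier is counted from the separated molecules. The saddle point and the minima on both sides were optimised there, and every other level is a single point on those structures.

Open questions. How high is the barrier for this step at the geometry's own level? What does the dispersion term do to it? What does a change to each of the other two levels do to it?

Shifts come ahead of the absolute values. For the dispersion term, at B3LYP-D3(BJ)/def2-SVP, in electronic energy, the D3(BJ) dispersion term lowers the barrier, counted from the separated molecules, by 3.6 kcal/mol. Next level: set against B3LYP-D3(BJ)/def2-SVP, M06-2X/def2-TZVP//B3LYP-D3(BJ)/def2-SVP raises the barrier, counted from the separated molecules, by 9.0 kcal/mol, both in electronic energy in the gas phase. Then the remaining one: set against B3LYP-D3(BJ)/def2-SVP, ωB97M-V/def2-TZVP//B3LYP-D3(BJ)/def2-SVP raises the barrier, counted from the separated molecules, by 8.7 kcal/mol, both in electronic energy in the gas phase.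

Now the barriers themselves, to be quoted only with the level's name attached: the barrier in electronic energy above the separated molecules in the gas phase, always with the saddle point and the minima on both sides as optimised at B3LYP-D3(BJ)/def2-SVP, comes to 49.0 kcal/mol at B3LYP-D3(BJ)/def2-SVP, 52.6 kcal/mol at B3LYP/def2-SVP, 58.0 kcal/mol at M06-2X/def2-TZVP and 57.6 kcal/mol at ωB97M-V/def2-TZVP.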